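Here is the step as drawn, so take it slowly: `O=[N+]([O-])c1cccc([CH2:9]/[CH:6]=[CH:8]\[CH:11]=[CH:10]/[CH:4]=[CH2:1])c1>>O=[N+]([O-])c1cccc(\[CH:9]=[CH:6]/[CH:8]=[CH:11]\[CH:10]=[CH:4]/[CH3:1])c1`. Start with what sits on the reacting atoms. C9 is a methylene carbon that carries the benzene ring, and on that ring the nitro group stands meta to C9. The other bond from C9 goes to C6, where a chain begins: C6-C8, C11-C10 and C4-C1 are drawn as double bonds, and C1 is the bare methylene end of the chain.

What has to change? H9 moves from C9 to C1, so the H9-C1 bond forms and the H9-C9 bond breaks. C9-C6, C8-C11 and C10-C4 rise to double bonds, while C6-C8, C11-C10 and C4-C1 drop to single bonds. C1 ends up in a methyl group.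

As drawn, from left to right, this step is a [1,7]-sigmatropic hydrogen shift.

Where does the geometry come from? The saddle point and the minima on both sides were optimised at B3LYP-D3(BJ)/def2-SVP. The levels PBE0-D3(BJ)/def2-SVP and M06-2X/6-311+G(d,p) are single points on those same geometries. That leaves you three questions. How high is the barrier at the geometry's own level? How far does the number differ at each other level? And what happens to the reaction energy?

Energies are given in electronic energy at B3LYP-D3(BJ)/def2-SVP in the gas phase, unless something else is named, and a barrier is counted from the reactant at its lowest located minimum.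

So how much does it cost to carry H9 across to C1? The calculation finds a barrier in electronic energy above the reactant at its lowest located minimum at B3LYP-D3(BJ)/def2-SVP in the gas phase that comes to 18.9 kcal/mol. For the two sides of the step, you get a reaction energy of -4.7 kcal/mol in electronic energy between the separate, relaxed molecules of the two sides at B3LYP-D3(BJ)/def2-SVP in the gas phase.

Which level comes next? Take the one that keeps the basis set and changes the functional. Its single points give a barrier in electronic energy above the reactant at its lowest located minimum at PBE0-D3(BJ)/def2-SVP//B3LYP-D3(BJ)/def2-SVP in the gas phase that comes to 17.2 kcal/mol. As a shift, going from B3LYP-D3(BJ)/def2-SVP to PBE0-D3(BJ)/def2-SVP//B3LYP-D3(BJ)/def2-SVP, in electronic energy in the gas phase, lowers the barrier, counted from the reactant at its lowest located minimum, by 1.7 kcal/mol. The two sides of the step are separated by a reaction energy of -4.7 kcal/mol in electronic energy between the separate, relaxed molecules of the two sides at PBE0-D3(BJ)/def2-SVP//B3LYP-D3(BJ)/def2-SVP in the gas phase.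

The remaining level changes both the functional and the basis set. What does it say? For the saddle point you now read a barrier in electronic energy above the reactant at its lowest located minimum at M06-2X/6-311+G(d,p)//B3LYP-D3(BJ)/def2-SVP in the gas phase that comes to 23.2 kcal/mol. As a shift, going from B3LYP-D3(BJ)/def2-SVP to M06-2X/6-311+G(d,p)//B3LYP-D3(BJ)/def2-SVP, in electronic energy in the gas phase, raises the barrier, counted from the reactant at its lowest located minimum, by 4.3 kcal/mol. And for the two sides of the step, the calculation has a reaction energy of -2.6 kcal/mol in electronic energy between the separate, relaxed molecules of the two sides at M06-2X/6-311+G(d,p)//B3LYP-D3(BJ)/def2-SVP in the gas phase.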